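The bonds to be made can be read from the drawn reaction of the formyl member, `O=C[C:4]([CH:9]=[CH2:5])=[CH2:3].c1coc(C[CH:6]=[O:8])c1>>O=C[C:4]1=[CH:9][CH2:5][O:8][C@H:6](Cc2ccco2)[CH2:3]1`. C3-C6 forms between a methylene end of the diene and the aldehyde carbon, and C5-O8 forms between the other methylene end and the aldehyde oxygen. No bond is drawn as breaking outright. C6-O8 drops to a single bond, C3-C4 drops to a single bond and C9-C5 drops to a single bond, while C4-C9 rises to a double bond. The atoms C3, C4, C9, C5, O8 and C6 make up the ring of the product, `O=CC1=CCO[C@H](Cc2ccco2)C1`, a ring of six with one oxygen in it. In each of the four members the reacting atoms form a ring of six at the transition state.

What differs from member to member? The aldehyde partner does not change: it is `[O:8]=[CH:6]Cc1ccco1`, with its furan ring joined through a methylene carbon to C6. Only the group on C4 varies. The formyl member starts from the diene `C=CC(=C)C=O`, the trifluoromethyl member from `C=CC(=C)C(F)(F)F`, the acetyl member from `C=CC(=C)C(C)=O` and the methyl member from `C=CC(=C)C`.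

Where does that group sit relative to the reacting atoms? C4 takes part in neither of the two new bonds. It stands directly beside C3, the diene end that bonds to C6, and C9 lies between it and C5, the end that bonds to O8. The group itself stays outside the ring of six, and in the product it remains on C4, one end of the double bond C4-C9.

Can the four groups be sorted as drawn? They fall into two pairs. In the formyl and acetyl members, C4 bears a carbonyl carbon, double-bonded to oxygen; that carbon carries a hydrogen in the formyl group and a methyl group in the acetyl group. In the trifluoromethyl and methyl members, C4 bears a saturated carbon, with three fluorines on it in one case and three hydrogens in the other. Every group is attached through carbon.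

That leaves the open questions. How high is the climb for each member? Does some other quantity change from member to member along with it: the reaction energy, the length of a new bond at the transition state, or how far each new bond has come?

The climb comes with a convention. Here the level is ωB97M-V/def2-TZVP//B3LYP-D3(BJ)/def2-SVP in the gas phase, energies are told in electronic energy and a barrier is measured from the separated molecules, save where something else is named. How high, then, does each member have to go? In rising order of the barrier in electronic energy above the separated molecules at ωB97M-V/def2-TZVP//B3LYP-D3(BJ)/def2-SVP in the gas phase: the acetyl member, 19.6 kcal/mol; the formyl member, 22.4 kcal/mol, and the trifluoromethyl member, 22.6 kcal/mol, and the methyl member, 22.8 kcal/mol, about the same. The barriers cover a range of 3.2 kcal/mol between the lowest and the highest value of the barrier in electronic energy above the separated molecules at ωB97M-V/def2-TZVP//B3LYP-D3(BJ)/def2-SVP in the gas phase in the series.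

Does the reaction energy change along with the barrier? Each member joins two molecules into one ring, and the energy of that change is the quantity to set beside the climb. In rising order of the reaction energy in electronic energy between the separate, relaxed molecules of the two sides at ωB97M-V/def2-TZVP//B3LYP-D3(BJ)/def2-SVP in the gas phase: the formyl member, -33.7 kcal/mol, and the acetyl member, -33.3 kcal/mol, and the trifluoromethyl member, -33.0 kcal/mol, about the same; the methyl member, -30.1 kcal/mol.

What of the geometry at the transition state? Each of the two new bonds has a length there in every member. Take the bond beside the group, at the diene end next to C4: in rising order of the length of C3-C6 at the transition state: the acetyl member, 1.97 Å; the formyl member, 2.01 Å, and the methyl member, 2.03 Å, about the same; the trifluoromethyl member, 2.08 Å. At the other end of the diene, the bond to oxygen gives a second order: in rising order of the length of C5-O8 at the transition state: the trifluoromethyl member, 1.99 Å; the methyl member, 2.05 Å; the formyl member, 2.09 Å, and the acetyl member, 2.12 Å, about the same.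

Lengths of two different kinds of bond are one measure; bond order is another, and the bond orders are of Wiberg's kind, in the IAO basis, at B3LYP-D3(BJ)/def2-SVP. Where on the path does the saddle point lie? The transition state is central in all four members.

How far has each new bond come? Start with the pair that bears a carbonyl carbon on C4. C3-C6 stands at 50% of its change in bond order at the transition state of the acetyl member, while C5-O8 stands at 32% of its change in bond order. C3-C6 is further along than C5-O8 at the transition state of the acetyl member. Its partner in the pair has a hydrogen on the carbonyl carbon in place of the methyl group. C3-C6 stands at 48% of its change in bond order at the transition state of the formyl member, and C5-O8 stands at 34% of its change in bond order.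

The pair with a saturated carbon on C4 remains, beginning with three fluorines on that carbon. C3-C6 stands at 45% of its change in bond order at the transition state of the trifluoromethyl member, and C5-O8 stands at 38% of its change in bond order. And with three hydrogens in their place? C3-C6 stands at 49% of its change in bond order at the transition state of the methyl member, and C5-O8 stands at 35% of its change in bond order.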